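`[H]/N=[C:1](/C)[CH2:5][C:4](=O)[NH2:9]`

Let us start with the bonds. C1-N9 forms. C5-C1 breaks, and C4-N9 breaks as well. C5-C4, drawn single in the reactant, rises to a double bond in the product that keeps it.

Here is the whole step as we draw it: `[H]/N=[C:1](/C)[CH2:5][C:4](=O)[NH2:9]>>O=[C:4]=[CH2:5].[H]/N=[C:1](/C)[NH2:9]`. The reactant `[H]/N=[C:1](/C)[CH2:5][C:4]([NH2:9])=O` has an imine carbon, C1, which carries a methyl group and the methylene C5. C5 in turn is joined to the amide carbon C4, and C4 holds its oxygen and the amino nitrogen N9. So the amino group has to leave C4 and arrive at C1, while C1 lets go of C5. What remains of the C5 and C4 end is `C=C=O`, and C1 with its new nitrogen is `[H]/N=C(/C)N`.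

Count the atoms that take part: C1, C5, C4, N9. At the saddle point these reacting atoms form a ring of four.

Now we need an energy, and we fix the convention once: unless something else is named, an energy here is an electronic energy at B3LYP-D3(BJ)/def2-SVP in the gas phase, and a barrier is counted from the minimum at the reactant end of the path. That is also the level at which the saddle point and the minima on both sides of it were optimised; every other level we discuss is a single point on those geometries.

How high is the climb through this four-membered ring? The optimisation level yields a barrier of 75.2 kcal/mol in electronic energy above the minimum at the reactant end of the path at B3LYP-D3(BJ)/def2-SVP in the gas phase. And where does the path end? For the two fragments we find a reaction energy in electronic energy between the minima at the two ends of the path at B3LYP-D3(BJ)/def2-SVP in the gas phase that comes to 30.0 kcal/mol.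

Next question: what does the number become with the dispersion term taken out? The single points return a barrier of 76.4 kcal/mol in electronic energy above the minimum at the reactant end of the path at B3LYP/def2-SVP//B3LYP-D3(BJ)/def2-SVP in the gas phase. Put as a shift, at B3LYP-D3(BJ)/def2-SVP, in electronic energy, the D3(BJ) dispersion term lowers the barrier, counted from the minimum at the reactant end of the path, by 1.2 kcal/mol. For the end of the path this level has a reaction energy in electronic energy between the minima at the two ends of the path at B3LYP/def2-SVP//B3LYP-D3(BJ)/def2-SVP in the gas phase that comes to 28.7 kcal/mol.

Then the third level on our board, which differs in its basis set too. How high is the barrier there? We obtain a barrier of 79.7 kcal/mol in electronic energy above the minimum at the reactant end of the path at ωB97M-V/def2-TZVP//B3LYP-D3(BJ)/def2-SVP in the gas phase. The products come with a reaction energy in electronic energy between the minima at the two ends of the path at ωB97M-V/def2-TZVP//B3LYP-D3(BJ)/def2-SVP in the gas phase that comes to 30.0 kcal/mol. Against the geometry's own level, going from B3LYP-D3(BJ)/def2-SVP to ωB97M-V/def2-TZVP//B3LYP-D3(BJ)/def2-SVP, in electronic energy in the gas phase, raises the barrier, counted from the minimum at the reactant end of the path, by 4.5 kcal/mol.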